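Question: how high is the barrier for the cycloaddition of `Brc1ccco1` to `C=C/C(N)=[O+]/[B-](Cl)(Cl)Cl`, and how does the figure depend on the convention in which it is quoted?

Read the structures as drawn. In the furan `Br[c:1]1o[cH:4][cH:8][cH:2]1`, C1 carries the bromine and is bonded to the ring oxygen, as is C4, which carries a hydrogen. In `N/C(=[O+]\[B-](Cl)(Cl)Cl)[CH:7]=[CH2:9]`, C7 bears the amide carbon, whose oxygen is bound to the trichloroboron group, and C9 is a methylene end. The new bonds are C1-C7 and C4-C9, while C2-C8 rises to a double bond and C7-C9 drops to a single bond. The reacting atoms make a ring of six at the endo saddle point.

The forecaster reasoned that the boron on the amide oxygen draws electron density out of the alkene, so that the barrier should lie below that of an uncatalysed furan addition. It reasoned that giving up the stabilisation of the furan ring would keep the climb from vanishing. It expected the pairing of the brominated C1 with the substituted C7 to add to the cost. For the reaction energy, the forecaster argued that turning two pi bonds into two sigma bonds should release energy, but that the lost furan stabilisation, the bridged product and the broken conjugation with the carbonyl would reduce the release.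

On conventions: what follows is electronic energy at ωB97M-V/def2-TZVP on geometries from B3LYP-D3(BJ)/def2-SVP in the gas phase wherever nothing else is named, with each barrier counted from the separated molecules. The calculation finds an 8.1 kcal/mol barrier in electronic energy above the separated molecules at ωB97M-V/def2-TZVP//B3LYP-D3(BJ)/def2-SVP in the gas phase. The blind forecast of 11.0 kcal/mol for the barrier in electronic energy above the separated molecules at ωB97M-V/def2-TZVP//B3LYP-D3(BJ)/def2-SVP in the gas phase was 2.9 kcal/mol too high. For the whole step it yields a reaction energy in electronic energy between the separate, relaxed molecules of the two sides at ωB97M-V/def2-TZVP//B3LYP-D3(BJ)/def2-SVP in the gas phase that comes to -19.5 kcal/mol. As to that quantity, the blind forecast of -14.0 kcal/mol for the reaction energy in electronic energy between the separate, relaxed molecules of the two sides at ωB97M-V/def2-TZVP//B3LYP-D3(BJ)/def2-SVP in the gas phase was 5.5 kcal/mol too high.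

Now the kind of energy. Zero-point energy leads to a 9.1 kcal/mol barrier in electronic energy with zero-point energy above the separated molecules at ωB97M-V/def2-TZVP//B3LYP-D3(BJ)/def2-SVP in the gas phase, and the next kind is an 8.8 kcal/mol barrier in enthalpy above the separated molecules at ωB97M-V/def2-TZVP//B3LYP-D3(BJ)/def2-SVP in the gas phase. The free energy comes out as a 22.6 kcal/mol barrier in free energy (harmonic, 1 atm) above the separated molecules at ωB97M-V/def2-TZVP//B3LYP-D3(BJ)/def2-SVP in the gas phase. With the low modes treated differently, the same saddle point has a 23.7 kcal/mol barrier in free energy (low modes after Grimme, 1 atm) above the separated molecules at ωB97M-V/def2-TZVP//B3LYP-D3(BJ)/def2-SVP in the gas phase. The standard state of a free energy for dissolved species is a fixed reference concentration of each species, in place of a fixed reference pressure of a gas. In that state one obtains a 21.8 kcal/mol barrier in free energy (low modes after Grimme, 1 M) above the separated molecules at ωB97M-V/def2-TZVP//B3LYP-D3(BJ)/def2-SVP in the gas phase.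

Now the level of theory: with the saddle point and the minima on both sides kept as optimised at B3LYP-D3(BJ)/def2-SVP, the barrier in electronic energy above the separated molecules in the gas phase comes to 0.9 kcal/mol at B3LYP-D3(BJ)/def2-SVP, 0.6 kcal/mol at B3LYP-D3(BJ)/6-31G(d), 4.0 kcal/mol at M06-2X/6-31G(d), 8.8 kcal/mol at ωB97X-D/def2-TZVP and 8.1 kcal/mol at ωB97M-V/def2-TZVP. Against the geometry's own level, going from B3LYP-D3(BJ)/def2-SVP to M06-2X/6-31G(d)//B3LYP-D3(BJ)/def2-SVP, in electronic energy in the gas phase, raises the barrier, counted from the separated molecules, by 3.2 kcal/mol, and going from B3LYP-D3(BJ)/def2-SVP to ωB97X-D/def2-TZVP//B3LYP-D3(BJ)/def2-SVP, in electronic energy in the gas phase, raises the barrier, counted from the separated molecules, by 7.9 kcal/mol.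

Finally the medium: going from the gas phase to the SMD (solvation model based on density) continuum model of toluene at B3LYP-D3(BJ)/def2-SVP, in electronic energy, raises the barrier, counted from the separated molecules, by 1.9 kcal/mol. For the other solvent, going from the gas phase to the SMD (solvation model based on density) continuum model of acetonitrile at B3LYP-D3(BJ)/def2-SVP, in electronic energy, raises the barrier, counted from the separated molecules, by 3.3 kcal/mol.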